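`[H]/N=[C:3](\C)[CH2:5]/[N:9]=[CH:6]\C`

The open chain on the left carries a methyl group on the imine carbon C3 and another on the imine carbon C6, and the methylene C5 and the nitrogen N9 stand between them: `[H]/N=[C:3](\C)[CH2:5]/[N:9]=[CH:6]\C>>[H]/N=[C:3](C)/[N+:9](=[CH:6]/C)[CH2-:5]`. The steps classed with this one are steps that start from one molecule, taken from two public data sets and computed anew; they share one pattern of bonds with it: a carbon-nitrogen bond forms and a carbon-carbon bond breaks. Membership goes by the changing bonds and by which of them share an atom, not by what else the molecule bears; the largest member has 10 non-hydrogen atoms. The reactant holds two imine units. At C3 the imine nitrogen carries a single hydrogen, and C3 is also bonded to C5. The second imine unit joins N9 to C6, and C6 bears one hydrogen beside its methyl group. C5 has two hydrogens and links C3 to N9. In this step C5-C3 breaks and C3-N9 forms, which hands C3 from the methylene carbon to the neighbouring nitrogen. At the saddle point C3, C5 and N9 form a three-membered ring, and C6 lies outside it. What is new in the product is the bond from C3 to N9. N9 now has three carbon neighbours, C3, C5 and C6, and bears a formal positive charge. C5 is now a terminal methylene, bonded to N9 alone among the heavy atoms, and bears a formal negative charge. Gas phase, electronic energies, barriers from the minimum at the reactant end of the path; the geometries come from B3LYP-D3(BJ)/def2-SVP. This step's barrier reads 62.9 kcal/mol at B3LYP-D3(BJ)/def2-SVP and 66.9 kcal/mol at ωB97M-V/def2-TZVP, a move by +4.0 kcal/mol. In its class, 297 steps computed alike, the same change comes to -1.9 kcal/mol in the median and to between -5.2 kcal/mol and +5.7 kcal/mol in eight of ten: this step lies inside that span. A median move of -1.9 kcal/mol is less than the scatter around it: the allowance counts for more than the median; what carries over to a next step computed alike is the barrier at B3LYP-D3(BJ)/def2-SVP plus the class's median, with an allowance of 7.6 kcal/mol, as an estimate of the barrier at ωB97M-V/def2-TZVP: of the steps counted, eight of ten or more bear that out. Left as it stands, this step's 62.9 kcal/mol at B3LYP-D3(BJ)/def2-SVP lies 4.0 kcal/mol from its barrier at ωB97M-V/def2-TZVP; the sum with the median, 61.0 kcal/mol, is 5.9 kcal/mol off, within the allowance; on this step the median added makes the miss larger, not smaller. This step belongs to the 297 steps counted.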